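In `C[C@@H:5]1[C:2](=O)[CH:8]=[C:3]1C=O>>C/[CH:5]=[C:3](/C=O)[CH:8]=[C:2]=O` the one bond that has to break is C2-C5, and no bond forms between atoms that were apart; the break opens the ring. The reactant is a ketone built on a ring of four carbon atoms, joined in the order C2, C8, C3, C5. C2 carries the carbonyl oxygen; C8 carries one hydrogen and stands in the ring double bond with C3; C3 carries a formyl group; and C5, a stereogenic carbon, carries a methyl group and one hydrogen. In the same step, C3-C5 rises to a double bond, C8-C3 drops to a single bond and C2-C8 rises to a double bond. The product is an open chain in which C2 now bears two double bonds, one to C8 and one to its oxygen, and in which C5 is an alkene carbon bearing the methyl group.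

The numbers of 40 reactions of our own computing, each, as drawn, an electrocyclic ring opening of a cyclobutenone to a vinylketene, stand together on a card (a summary in numbers, counted over reactions of one class) of this reaction's class; without exception they start from a 4-methylcyclobutenone with a group at position 3; for each the path counted is the one that forms the new stereogenic double bond in the (E) form. Measured from the minimum at the reactant end of the path, every barrier here is an electronic energy at ωB97M-V/def2-TZVP//B3LYP-D3(BJ)/def2-SVP in the gas phase. 31.4 kcal/mol is the card's median barrier, and 28.8 kcal/mol to 32.1 kcal/mol holds eight of ten of its barriers. For a member left out, the estimate by the others' median lies 1.0 kcal/mol from its calculated barrier on the mean; it comes within two kcal/mol for 78% of the members. The card's estimate for this reaction, made without it, comes to 31.4 kcal/mol. This reaction's own calculation finds a barrier of 31.9 kcal/mol. This reaction's barrier falls inside the span of eight of ten of the card's barriers. The estimate missed by 0.5 kcal/mol, too low; that is smaller than the card's mean error of 1.0 kcal/mol. At the saddle point, for C2-C5 eight of ten of the card's reactions have 2.09 Å to 2.14 Å, the card estimates 2.11 Å, and the calculation gives 2.09 Å.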